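`[H]/N=[CH:1]/[O:7]/[N:6]=[CH:3]\O`

Making C1-N6 and breaking C1-O7 in `[H]/N=[CH:1]/[O:7]/[N:6]=[CH:3]\O>>[H]/N=[CH:1]/[N+:6]([O-:7])=[CH:3]/O`: how high is the barrier of this step? In this step, as in every member of its class, a carbon-nitrogen bond forms and a carbon-oxygen bond breaks; the members are steps that start from one molecule, all from two public data sets and recomputed here. The sorting looks at the changing bonds and at which of them share an atom, at nothing beyond in the molecule; the members hold up to 10 non-hydrogen atoms.

The reactant is an open chain of six non-hydrogen atoms, with no formal charge: an unlabelled nitrogen, C1, O7, N6, C3 and a hydroxyl oxygen. The unlabelled nitrogen bears one hydrogen and is joined to C1 by a double bond. C1 bears one hydrogen and has a single bond to O7. O7 is the bridging oxygen of the chain, with a single bond to N6 on its other side. N6 bears no hydrogen and is joined to C3 by a double bond. C3 bears one hydrogen and the hydroxyl group. The reacting atoms are C1, O7 and N6, three neighbours in the chain with O7 in the middle. C1-O7 breaks. C1-N6 forms, a new bond between two atoms that O7 separates in the reactant. In the product the chain branches at N6, which now bears a formal positive charge, while O7 is a terminal oxygen on N6 with a formal negative charge.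

Measured from the minimum at the reactant end of the path, the two barriers share one level, B3LYP-D3(BJ)/def2-SVP in the gas phase, which also gave geometries and harmonic frequencies; in this class one molecule passes through the saddle point. The zero-point energy is the vibrational energy left at absolute zero; the saddle point's share less the starting point's is added to the electronic barrier. This step's barrier is 53.8 kcal/mol in electronic energy and 52.1 kcal/mol with zero-point energy: a correction of -1.7 kcal/mol. Four in five of 111 counted steps of the class show a correction from -2.2 kcal/mol to -1.4 kcal/mol, median -1.9 kcal/mol; this step's correction lies inside that range. To estimate a further step of this class, take 1.9 kcal/mol off its electronic barrier and expect to be within 0.5 kcal/mol, as for at least four in five counted steps. Here: 51.9 kcal/mol with the median correction, 52.1 kcal/mol by the calculation: 0.2 kcal/mol apart, inside the margin.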